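Which bonds change in the step `N#CC[C:1]#[N+:5][S-:9].C[C:3](c1cccnc1)=[CH2:7]>>C[C@:3]1(c2cccnc2)[S:9][N:5]=[C:1](CC#N)[CH2:7]1`, and how high is its barrier?

C1-C7 and S9-C3 are the two new bonds, and both form in the same step. No bond breaks outright: C1-N5 drops from a triple bond to a double bond, and C7-C3 drops to a single bond.

The nitrile sulfide `N#CC[C:1]#[N+:5][S-:9]` brings a chain that runs from C1 through N5 to S9. As drawn, N5 bears a formal positive charge and S9 a formal negative charge. C1 carries the cyanomethyl group, a methylene joined to a cyano group.

The alkene `[CH2:7]=[C:3](C)c1cccnc1` has two different ends. C3 carries a methyl group and a six-membered ring of five carbons and one nitrogen, joined through the ring's third position, while C7 is the methylene end with its two hydrogens.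

The labels pair these ends off: C1 bonds to the methylene end C7, and S9 bonds to the substituted carbon C3. Sulfur therefore ends up on the carbon that holds the methyl group and the six-membered ring, and the carbon with the cyanomethyl group ends up joined to the methylene.

The product `C[C@@:3]1(c2cccnc2)[CH2:7][C:1](CC#N)=[N:5][S:9]1` contains a five-membered ring of one sulfur, one nitrogen and three carbons. Going round it, the atoms are S9, N5, C1, C7 and C3, and the ring then closes back on S9. The nitrogen-sulfur bond is single on both sides as drawn. The product carries no formal charges, and C3 is now a stereocentre with four different groups, drawn here as one enantiomer. The cyano group and the six-membered ring of the alkene stay unchanged from one side of the reaction to the other.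

What remains is the height of the one saddle point on the way from the two partners to the product.

Energies are electronic, at B3LYP-D3(BJ)/def2-SVP; the barrier is counted from the complex of the two partners; each number in a solvent rests on single points at the gas-phase geometries and is set against the gas phase; 0.5 kcal/mol or less counts as about the same.

The calculation gives this step a barrier of 10.5 kcal/mol in the gas phase.

In the conductor-like model acetonitrile raises the barrier by 0.4 kcal/mol and toluene raises it by 0.1 kcal/mol: both count as about the same as in the gas phase.

In SMD acetonitrile raises the barrier by 0.4 kcal/mol and toluene lowers it by 0.1 kcal/mol: both count as about the same as in the gas phase.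

The conductor-like model and SMD lie within 0.5 kcal/mol of each other in the barrier, for each solvent.

Charges are IAO charges.

The labelled atoms are C1, N5 and S9 of the nitrile sulfide and C3 and C7 of the alkene: C1-C7 and S9-C3 form at them, C1-N5 drops to a double bond and C7-C3 drops to a single bond.

Signs aside, the labelled atoms bear about as much charge at the transition state as at the reactant end of the path.

In every 100 steps computed alike whose labelled atoms bear about as much charge, signs aside, at the transition state, acetonitrile in the conductor-like model lowers the barrier in 54, raises it in 13 and leaves it about the same in 33: this step belongs to the 33 with about the same barrier; in SMD acetonitrile leaves this step's barrier about the same.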